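`C/[CH:6]=[CH:1]\Br.Fc1c(F)c(F)c([C:2](=[O:5])[O:4][OH:8])c(F)c1F>>C[C@H:6]1[C@@H:1](Br)[O:8]1.Fc1c(F)c(F)c([C:2]([OH:5])=[O:4])c(F)c1F`

`C/[CH:6]=[CH:1]\CO.Fc1c(F)c(F)c([C:2](=[O:5])[O:4][OH:8])c(F)c1F>>C[C@@H:6]1[C@H:1](CO)[O:8]1.Fc1c(F)c(F)c([C:2]([OH:5])=[O:4])c(F)c1F`

As drawn, from left to right, either reaction is an epoxidation of an alkene by a peracid (the Prilezhaev reaction).

One thing separates the two structures: the group on C1, a bromine atom in the bromo member and a hydroxymethyl group in the hydroxymethyl member. C1 is an alkene carbon and gains a bond to oxygen, so the changed group sits right on a reacting atom. In the bromo member the bromine is bonded to C1 itself. In the hydroxymethyl member C1 carries the methylene carbon of the group, and the hydroxyl hangs on that carbon, one atom off C1.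

The rest is shared. The other alkene carbon, C6, carries a methyl group, cis to the changed group across the double bond. The oxidant in both is pentafluoroperbenzoic acid: C2 sits on the pentafluorophenyl ring and carries the carbonyl oxygen O5 and the peroxy oxygen O4, O4 is bonded to O8, and O8 holds H8.

Bond changes, same in both: C6-O8 and C1-O8 form, O8-O4 breaks, O8-H8 breaks and H8-O5 forms. C6-C1 drops to a single bond. C2-O5 drops to a single bond, and O4-C2 rises to a double bond.

Products: each member gives an epoxide, a three-membered ring of two carbons and one oxygen, still bearing its methyl group and its changed group. The oxygen in that ring is O8. The second product in both is pentafluorobenzoic acid, with the former H8 now on O5.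

The energies in both media rest on the geometries optimised in the gas phase; the kind of energy and the level stay the same throughout: electronic energy, at B3LYP-D3(BJ)/def2-SVP; both members' barriers are counted from the separated molecules; no lower barrier is named where the two lie within 1.0 kcal/mol.

The barriers in the gas phase are 11.6 kcal/mol for the bromo member and 3.4 kcal/mol for the hydroxymethyl member; the gap is 8.2 kcal/mol, and the lower barrier is the hydroxymethyl member's.

In a conductor-like polarizable continuum model of toluene, the bromo member has a barrier of 10.8 kcal/mol and the hydroxymethyl member one of 3.5 kcal/mol: the two lie 7.3 kcal/mol apart, and the hydroxymethyl member has the lower barrier.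

With the change of medium the bromo member's barrier moves by -0.8 kcal/mol and the hydroxymethyl member's by +0.1 kcal/mol; with its sign, as the hydroxymethyl member's barrier less the bromo member's, the gap reads -8.2 kcal/mol and then -7.3 kcal/mol: a move of 0.9 kcal/mol.

Across 549 counted pairs of 402 reactions in this class, a single barrier moves by a median of 0.8 kcal/mol, the gap of a pair by a median of 0.3 kcal/mol, signs left aside; eight of ten gaps keep within 0.7 kcal/mol; counted over the 388 pairs whose gap is called in the gas phase: the same order in the conductor-like model of toluene in 357, the other order in none, too close to call in 31; this pair is one of those counted.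

Where a further pair of the class comes in, what the gap is in the gas phase serves as the estimate in the conductor-like model of toluene, and 0.7 kcal/mol is what eight of ten keep within; the barriers themselves move at least twice as far: 0.8 kcal/mol in the median against 0.3 kcal/mol; how true the continuum model is lies outside these numbers.

This pair's gap moves by 0.9 kcal/mol, beyond the 0.7 kcal/mol that eight of ten keep; the hydroxymethyl member has the lower barrier in the gas phase and in the conductor-like model of toluene alike: the order holds.

How often such an estimate holds was counted on some computed cases of the class; for further cases it may hold less often.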